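Drawn as `F/[CH:6]=[CH:9]\[CH:8]=[CH:1]/[CH:2]=[CH2:3]>>F[C@@H:6]1[CH2:3][CH:2]=[CH:1][CH:8]=[CH:9]1`, the step has a fluorine atom on C6, at one end of an open chain of six carbons, and a bare methylene group, C3, at the other end. C9, next to C6, and C2, next to C3, each carry one hydrogen, and so do the inner atoms C8 and C1. In the reactant `[CH2:3]=[CH:2]/[CH:1]=[CH:8]\[CH:9]=[CH:6]/F` the chain has three double bonds, C9-C6, C1-C8 and C3-C2, alternating with two single bonds, C8-C9 and C2-C1. The central double bond C1-C8 is drawn cis, with C9 and C2 on the same side of it, and at C9-C6 the fluorine atom is drawn cis to C8. C3 and C6 are the two chain ends, and joining them closes a ring of six atoms. C3-C6 is the one bond that forms, and no bond breaks. The product `F[C@H:6]1[CH:9]=[CH:8][CH:1]=[CH:2][CH2:3]1` is a six-membered ring with two double bonds, C2-C1 and C8-C9, linked through the single bond C1-C8. Three double bonds become two, and the new carbon-carbon single bond closes the ring. C3 stays a methylene group, now between C6 and C2. C6 keeps its fluorine atom and its hydrogen and now has four different neighbours, C3, C9, fluorine and hydrogen, so it is a stereocentre in the product as drawn. No atom enters or leaves and no hydrogen moves, so reactant and product are isomers. The drawn structures leave one question open: how high is the barrier of this ring closure?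

Energies are electronic, at B3LYP-D3(BJ)/def2-SVP; the barrier is counted from the minimum at the reactant end of the path; each number in a solvent rests on single points at the gas-phase geometries and is set against the gas phase; 0.5 kcal/mol or less counts as about the same. For this ring closure the calculation finds a barrier of 22.2 kcal/mol in the gas phase. The conductor-like model raises the barrier by 0.2 kcal/mol in acetonitrile and raises it by 0.1 kcal/mol in toluene: both count as about the same as in the gas phase. SMD lowers the barrier by 0.3 kcal/mol in acetonitrile and lowers it by 0.5 kcal/mol in toluene: both count as about the same as in the gas phase. The two continuum models part most for toluene: SMD gives a barrier 0.6 kcal/mol lower than the conductor-like model. By charge is meant the IAO charge. The labelled atoms are the chain carbons C1, C2, C3, C6, C8 and C9 as drawn: C3-C6 forms, C2-C1 and C8-C9 each rise to a double bond, and C3-C2, C1-C8 and C9-C6 each drop to a single bond. Signs aside, the labelled atoms bear about as much charge at the transition state as at the reactant end of the path. In every 100 steps computed alike whose labelled atoms bear about as much charge, signs aside, at the transition state, acetonitrile in the conductor-like model lowers the barrier in 51, raises it in 16 and leaves it about the same in 33: this step belongs to the 33 with about the same barrier; in SMD acetonitrile leaves this step's barrier about the same.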